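What is the barrier of the step `COCc1ccc([C:7]#[N+:6][S-:8])cc1.Br[C:2]#[CH:9]>>COCc1ccc(-[c:7]2[n:6][s:8][c:2](Br)[cH:9]2)cc1`, and how does its value depend on where the count starts, on the level of theory and on the medium?

As drawn, C7 carries a benzene ring with a methoxymethyl group in the para position, and C7 is triply bonded to N6. N6 bears a formal positive charge and is joined to S8, which bears a formal negative charge. In the alkyne, the triple bond has bromine on C2 and hydrogen on C9. The bonds C7-C9 and S8-C2 form in the same step. The drawn product holds a five-membered ring with one nitrogen and one sulfur next to each other.

As drawn, from left to right, this step is a 1,3-dipolar cycloaddition of a nitrile sulfide to an alkyne.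

From these structures the forecaster judged the dipole to be a high-energy species that should be consumed easily. The forecaster reasoned that its occupied orbitals should lie high and pair well with the low empty orbital of the bromoalkyne. That pairing should make the addition fast, and the barrier should sit somewhat under that of a simple alkyne. The forecaster expected a barrier above zero all the same, because the two new bonds should form out of step and the dipole would have to bend away from linear. The forecaster expected a negative reaction energy, because two pi bonds should give way to two sigma bonds and the new ring should gain stabilisation. It also thought the carbon-sulfur bond should keep the energy release a little short of that of an oxygen analogue.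

For the numbers that come now, energies are given in electronic energy at ωB97M-V/def2-TZVP//B3LYP-D3(BJ)/def2-SVP in the gas phase, unless something else is named, and a barrier is counted from the separated molecules. The calculation finds a barrier in electronic energy above the separated molecules at ωB97M-V/def2-TZVP//B3LYP-D3(BJ)/def2-SVP in the gas phase that comes to 12.0 kcal/mol. On the height of this saddle point, the blind forecast of 11.0 kcal/mol for the barrier in electronic energy above the separated molecules at ωB97M-V/def2-TZVP//B3LYP-D3(BJ)/def2-SVP in the gas phase lies 1.0 kcal/mol under the calculated value and counts as a hit.

A second starting point is the complex that the two partners form. From that zero the climb comes out as a barrier in electronic energy above the complex of the two partners at ωB97M-V/def2-TZVP//B3LYP-D3(BJ)/def2-SVP in the gas phase that comes to 16.3 kcal/mol. Counted from the complex of the two partners the barrier in electronic energy at B3LYP-D3(BJ)/def2-SVP in the gas phase is 5.7 kcal/mol higher than counted from the separated molecules. One caution: in a basis of this size each partner borrows the other's basis functions once the two are close, which lowers the complex and the transition state by a few kcal/mol against the separated molecules (basis-set superposition).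

The level of theory is the next thing to vary. Keeping the structures of the saddle point and of the minima on both sides as B3LYP-D3(BJ)/def2-SVP gave them, the barrier in electronic energy above the separated molecules in the gas phase is 8.1 kcal/mol at B3LYP-D3(BJ)/def2-SVP, 10.0 kcal/mol at B3LYP-D3(BJ)/def2-TZVP, 13.8 kcal/mol at M06-2X/def2-TZVP and 12.0 kcal/mol at ωB97M-V/def2-TZVP. As a shift, in electronic energy in the gas phase, the change from B3LYP-D3(BJ)/def2-SVP to B3LYP-D3(BJ)/def2-TZVP//B3LYP-D3(BJ)/def2-SVP raises the barrier, counted from the separated molecules, by 1.9 kcal/mol. In the same terms, in electronic energy in the gas phase, the change from B3LYP-D3(BJ)/def2-SVP to M06-2X/def2-TZVP//B3LYP-D3(BJ)/def2-SVP raises the barrier, counted from the separated molecules, by 5.7 kcal/mol.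

Continuum solvent comes last. Going from the gas phase to a conductor-like polarizable continuum model of acetonitrile at B3LYP-D3(BJ)/def2-SVP, in electronic energy, raises the barrier, counted from the separated molecules, by 2.1 kcal/mol, while going from the gas phase to the SMD (solvation model based on density) continuum model of acetonitrile at B3LYP-D3(BJ)/def2-SVP, in electronic energy, raises the barrier, counted from the separated molecules, by 1.6 kcal/mol. Going from the gas phase to a conductor-like polarizable continuum model of toluene at B3LYP-D3(BJ)/def2-SVP, in electronic energy, raises the barrier, counted from the separated molecules, by 1.1 kcal/mol, while going from the gas phase to the SMD (solvation model based on density) continuum model of toluene at B3LYP-D3(BJ)/def2-SVP, in electronic energy, raises the barrier, counted from the separated molecules, by 1.4 kcal/mol.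

What remains is where the step leads. The path closes with a reaction energy of -85.8 kcal/mol in electronic energy between the minima at the two ends of the path at ωB97M-V/def2-TZVP//B3LYP-D3(BJ)/def2-SVP in the gas phase. The calculation also holds a reaction energy of -78.2 kcal/mol in electronic energy between the minima at the two ends of the path at B3LYP-D3(BJ)/def2-SVP in the gas phase. The two sides show a reaction energy of -90.2 kcal/mol in electronic energy between the separate, relaxed molecules of the two sides at ωB97M-V/def2-TZVP//B3LYP-D3(BJ)/def2-SVP in the gas phase. The blind forecast of -66.0 kcal/mol for the reaction energy in electronic energy between the separate, relaxed molecules of the two sides at ωB97M-V/def2-TZVP//B3LYP-D3(BJ)/def2-SVP in the gas phase lies 24.2 kcal/mol over the calculated value.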